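`N#C/[CH:4]=[CH:1]/[CH:2]=[CH2:6].CC1(C)CC(C)(C)[C:3]1=[S:7]>>CC1(C)CC(C)(C)[C:3]12[CH2:6][CH:2]=[CH:1][C@@H:4](C#N)[S:7]2`

`C/[CH:4]=[CH:1]/[CH:2]=[CH2:6].CC1(C)CC(C)(C)[C:3]1=[S:7]>>CC1(C)CC(C)(C)[C:3]12[CH2:6][CH:2]=[CH:1][C@@H:4](C)[S:7]2`

The two reactions drawn here belong to one class: read from left to right, each is a hetero-Diels-Alder reaction of a diene with a thiocarbonyl compound.

Both reactions share the thione partner, a four-membered carbon ring with four methyl groups, two on each ring carbon flanking the thiocarbonyl group. In this partner C3 carries a double bond to S7. Both also share a chain of four carbons, the diene, with double bonds at C6-C2 and C1-C4 and a single bond at C2-C1; C6 is its methylene end. Two bonds form in each reaction: C6-C3 joins the methylene end to the thiocarbonyl carbon, and C4-S7 joins the other end of the diene to sulfur. No link between atoms is severed: C3-S7 drops to a single bond, as do C6-C2 and C1-C4, and C2-C1 rises to a double bond. The one group that is changed stands on C4: a cyano group in the cyano member, a methyl group in the methyl member. Besides this group, C4 carries one hydrogen and is bonded to C1. C4 is one end of the new bond C4-S7, and the group stands directly on this reacting atom. Each product is a spiro compound: a six-membered ring with one sulfur atom and one carbon-carbon double bond shares a single carbon with the four-membered ring. That shared carbon is C3, and C4 in the product is a stereocentre, drawn in one configuration.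

Every barrier below is an electronic energy at B3LYP-D3(BJ)/def2-SVP; no structure is optimised anew in the solvent model: the geometries are the gas-phase ones; either member's barrier starts from the separated molecules; a gap is called only where it is larger than 1.0 kcal/mol. In the gas phase, the cyano member has a barrier of 15.3 kcal/mol and the methyl member one of 12.7 kcal/mol, a gap of 2.6 kcal/mol with the methyl member as the lower. In a conductor-like polarizable continuum model of toluene the barrier is 15.7 kcal/mol for the cyano member and 13.0 kcal/mol for the methyl member; the gap is 2.7 kcal/mol, and the lower barrier is the methyl member's. From the gas phase to the conductor-like model of toluene the cyano member's barrier moves by +0.4 kcal/mol and the methyl member's by +0.3 kcal/mol; the gap between the two, counted as the methyl member's barrier less the cyano member's, changes from -2.6 kcal/mol to -2.7 kcal/mol, by 0.1 kcal/mol. Over 80 counted pairs, made of 107 reactions of this class, a gap moves by 0.2 kcal/mol in the median where a barrier moves by 0.4 kcal/mol (sizes alone), and by 0.4 kcal/mol or less in eight pairs of ten; 57 of the pairs have a gap that is called in the gas phase: in the conductor-like model of toluene the order is kept in 57 of these, turned round in none and too close to call in none; the class's count takes in this pair too. Turning to a further pair of the class, the gap in the gas phase carries over to the conductor-like model of toluene as it is, within 0.4 kcal/mol in eight cases of ten; a barrier by itself moves by 0.4 kcal/mol in the median, at least twice as far as a gap (0.2 kcal/mol); none of these numbers says how accurate the continuum model is. With 0.1 kcal/mol, the move of this pair's gap lies within the allowance of 0.4 kcal/mol; the order of the two holds, with the methyl member the lower in the gas phase as in the conductor-like model of toluene.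

How often such an estimate holds was counted on some computed cases of the class; for further cases it may hold less often.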